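`CC[C:5]1=[CH:2][CH2:7][S:4](=O)(=O)[C@@H:3]1c1ccccc1`

C7-S4 and C3-S4 are the bonds to break in `CC[C:5]1=[CH:2][CH2:7][S:4](=O)(=O)[C@@H:3]1c1ccccc1>>CC/[C:5]([CH:2]=[CH2:7])=[CH:3]/c1ccccc1.O=[S:4]=O`. As drawn, from left to right, this step is a cheletropic loss of sulfur dioxide from a 3-sulfolene to a diene.

On the left stands one molecule, `CCC1=CCS(=O)(=O)[C@@H]1c1ccccc1`: a five-membered ring of four carbons and one sulfur, with two oxygens doubly bonded to the sulfur. On the right stand two molecules, the open-chain diene `C=C/C(=C\c1ccccc1)CC` and sulfur dioxide, `O=S=O`.

In the reactant, S4 is bonded to both C7 and C3, C7 is bonded to C2, C2 is doubly bonded to C5, and C5 is bonded to C3. C7 is a methylene carbon. C2 carries one hydrogen, and C5 carries the ethyl group. C3 carries one hydrogen and the phenyl group, and it is the stereocentre of the reactant as drawn.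

With C7-S4 and C3-S4 broken, S4 leaves the carbon skeleton and takes its two oxygens with it as sulfur dioxide. C7-C2 rises to a double bond, which makes C7 the methylene end of the diene. C5-C3 also rises to a double bond. C2-C5 drops to a single bond and becomes the link between the two double bonds. Across the new C5-C3 double bond, as drawn, the phenyl group on C3 stands on the same side as C2, and the ethyl group on C5 stands on the opposite side. The stereocentre at C3 is gone on the product side.

The comparison is of electronic energies in the gas phase; both levels are run on one set of geometries, from B3LYP-D3(BJ)/def2-SVP; a reaction energy is the difference between the separate, relaxed molecules of the two sides. From B3LYP-D3(BJ)/def2-SVP to B3LYP-D3(BJ)/def2-TZVP this step's reaction energy goes from 10.6 kcal/mol to 14.0 kcal/mol: the reaction energy shifts by +3.4 kcal/mol. For this class (493 counted steps), the median shift is +4.1 kcal/mol, with eight of ten between +2.3 kcal/mol and +5.6 kcal/mol; this step, one of those counted, lies inside that span. For a further step in this class, the class's rule gives its reaction energy at B3LYP-D3(BJ)/def2-TZVP as the one at B3LYP-D3(BJ)/def2-SVP plus 4.1 kcal/mol, with a margin of 1.8 kcal/mol (how far the span above reaches from its median); what the margin covers is the shift's spread among the counted steps, not the error of either level. Worked on this step, 10.6 kcal/mol plus 4.1 kcal/mol makes 14.7 kcal/mol, against 14.0 kcal/mol at B3LYP-D3(BJ)/def2-TZVP; the difference, 0.7 kcal/mol, is inside the margin.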